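`Cl[C:8]1=[C:5](c2ccncc2)[C@@H:7]2CC[C@H:4]1[C:9]2=[O:2]`

Two bonds have to break, C4-C9 and C7-C9, in the step drawn as `Cl[C:8]1=[C:5](c2ccncc2)[C@@H:7]2CC[C@H:4]1[C:9]2=[O:2]>>[O+:2]#[C-:9].Cl[C:8]1=[CH:4]CC[CH:7]=[C:5]1c1ccncc1`. The drawing marks no new bond between atoms that were apart. What else has to change? C4-C8 rises to a double bond, C5-C7 rises to a double bond and C9-O2 rises to a triple bond, while C8-C5 drops to a single bond. In the left-hand structure, C9 carries O2 and bridges C4 and C7 across a six-membered ring; C8 bears the chlorine and C5 the pyridine ring. On the right, C9 and O2 stand alone as `[C-]#[O+]`, and the six-membered ring remains in `Cl[C:8]1=[CH:4]CC[CH:7]=[C:5]1c1ccncc1`, with the chlorine and the pyridine ring still on C8 and C5.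

The step drawn here, read from left to right, is a cheletropic loss of carbon monoxide from a cyclic ketone to a diene.

Three questions come before any figure can mean anything. Where do the structures come from? How high does the saddle point stand above the ketone? And how much of that height belongs to the level chosen? The saddle point and the minima on both sides were optimised at B3LYP-D3(BJ)/def2-SVP, and every other level named here is a single point on those structures. The setting, unless another is named: electronic energy, B3LYP-D3(BJ)/def2-SVP, the gas phase, with a barrier measured from the reactant at its lowest located minimum.

What does a new level do to the barrier? Take the basis set alone, with the functional unchanged. Set against B3LYP-D3(BJ)/def2-SVP, B3LYP-D3(BJ)/6-31G(d)//B3LYP-D3(BJ)/def2-SVP lowers the barrier, counted from the reactant at its lowest located minimum, by 1.6 kcal/mol; both barriers are in electronic energy in the gas phase. Now keep the basis set and exchange the functional. Set against B3LYP-D3(BJ)/def2-SVP, PBE0-D3(BJ)/def2-SVP//B3LYP-D3(BJ)/def2-SVP raises the barrier, counted from the reactant at its lowest located minimum, by 6.8 kcal/mol; both barriers are in electronic energy in the gas phase. Two levels are left, and each differs from the geometry's own level in both functional and basis set. Set against B3LYP-D3(BJ)/def2-SVP, M06-2X/def2-TZVP//B3LYP-D3(BJ)/def2-SVP moves the barrier, counted from the reactant at its lowest located minimum, by 0.1 kcal/mol: the two values count as about the same; both barriers are in electronic energy in the gas phase. And the remaining one? Set against B3LYP-D3(BJ)/def2-SVP, ωB97X-D/def2-TZVP//B3LYP-D3(BJ)/def2-SVP raises the barrier, counted from the reactant at its lowest located minimum, by 4.5 kcal/mol; both barriers are in electronic energy in the gas phase.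

What, then, are the barriers themselves? The saddle point of this step lies at a barrier that comes to 36.2 kcal/mol in electronic energy above the reactant at its lowest located minimum at B3LYP-D3(BJ)/def2-SVP in the gas phase. Taken in the order of the shifts, the levels give a barrier that comes to 34.6 kcal/mol in electronic energy above the reactant at its lowest located minimum at B3LYP-D3(BJ)/6-31G(d)//B3LYP-D3(BJ)/def2-SVP in the gas phase, then a barrier that comes to 43.0 kcal/mol in electronic energy above the reactant at its lowest located minimum at PBE0-D3(BJ)/def2-SVP//B3LYP-D3(BJ)/def2-SVP in the gas phase. Behind these stand a barrier that comes to 36.1 kcal/mol in electronic energy above the reactant at its lowest located minimum at M06-2X/def2-TZVP//B3LYP-D3(BJ)/def2-SVP in the gas phase and a barrier that comes to 40.7 kcal/mol in electronic energy above the reactant at its lowest located minimum at ωB97X-D/def2-TZVP//B3LYP-D3(BJ)/def2-SVP in the gas phase.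

One end of the path is still open. How far do carbon monoxide and the diene, as separate molecules, lie from the ketone? The step carries a reaction energy of 13.4 kcal/mol in electronic energy between the separate, relaxed molecules of the two sides at B3LYP-D3(BJ)/def2-SVP in the gas phase. In the order used for the barriers, the calculation then has a reaction energy of 13.2 kcal/mol in electronic energy between the separate, relaxed molecules of the two sides at B3LYP-D3(BJ)/6-31G(d)//B3LYP-D3(BJ)/def2-SVP in the gas phase and a reaction energy of 24.1 kcal/mol in electronic energy between the separate, relaxed molecules of the two sides at PBE0-D3(BJ)/def2-SVP//B3LYP-D3(BJ)/def2-SVP in the gas phase. The remaining two entries are a reaction energy of 7.0 kcal/mol in electronic energy between the separate, relaxed molecules of the two sides at M06-2X/def2-TZVP//B3LYP-D3(BJ)/def2-SVP in the gas phase and a reaction energy of 11.4 kcal/mol in electronic energy between the separate, relaxed molecules of the two sides at ωB97X-D/def2-TZVP//B3LYP-D3(BJ)/def2-SVP in the gas phase.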